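`[OH:8][C@@H]1C(C)(Oc2c(cc(cc2)C(F)(F)F)[C@H]1N1CCCC1=O)C.C1N(CCC1)c1cc[n+:2]([C:7](=O)C(C)C)cc1.CC(C([O-:4])=O)C`

The first thought of the forecaster went to the acyl carbon C7 in this drawing: `[OH:8][C@@H]1C(C)(Oc2c(cc(cc2)C(F)(F)F)[C@H]1N1CCCC1=O)C.C1N(CCC1)c1cc[n+:2]([C:7](=O)C(C)C)cc1.CC(C([O-:4])=O)C>>[O:8]([C:7](C(C)C)=O)[C@@H]1C(C)(Oc2c(cc(C(F)(F)F)cc2)[C@H]1N1C(CCC1)=O)C.CC(C(=O)[OH:4])C.C1CCCN1c1cc[n:2]cc1`. The change drawn is an acyl transfer from an acyl pyridinium ion to an alcohol, with a carboxylate taking the proton. The forecaster saw the structures, the changing bonds, the method and what was asked, but no number. It reasoned that O8 should attack C7 and that H8 should move to O4 in the same event. It expected N2 to leave eventually. A step drawn as a single one would have its highest point at the addition to C7, the forecaster assumed. Any tetrahedral species would be very shallow.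

In the gas phase the reactants should lie as a tightly bound ion pair. The isobutyrate should be held against the cation by electrostatic attraction. The forecaster reasoned that such a pair would raise the barrier. It thought that the neutralising of charge should work against that effect. The pyridinium carbonyl should be highly electrophilic, although the pyrrolidino group should temper it somewhat. The isopropyl group at C7 and the neighbouring lactam and gem-dimethyl groups should hinder the attack to a moderate degree. The forecaster weighed these effects and fixed one figure for the barrier.

For the transition state, the forecaster reasoned that the carboxylate should have largely taken the proton. It argued that an alcohol would be a poor nucleophile until substantially deprotonated. It thought that a carboxylate in the gas phase would be a strong base. H8-O4 should then be only slightly longer than a normal hydroxyl bond. O8-C7 should be well short of a van der Waals contact and should exceed a single bond.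

OrbMol v2 (a neural network potential) gave the geometries and energies. The potential mimics ωB97M-V/def2-TZVPD. A small network trained on similar steps at the potential's target DFT level corrected the electronic energies. Gas-phase electronic energy is meant, counted from the path's first minimum; at the start of the path the molecules lie together as a single complex. The calculation returns a 5.2 kcal/mol barrier. The blind guess of 12.0 kcal/mol for the barrier was 6.8 kcal/mol too high. The step as a whole has an energy of reaction of -16.4 kcal/mol, from the first minimum to the last, where the products lie together as one complex. One conformer and arrangement of the partners was followed, and a lower one may exist.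

Now the geometry. Bond orders are Wiberg values, computed with GFN2-xTB. The optimised reactants have a C7-N2 separation of 1.47 Å at the path's start and O8-H8 measuring 1.02 Å at the reactant end of the path. At the saddle point the bonds that break show C7-N2 measuring 1.51 Å at the saddle and O8-H8 measuring 1.30 Å in the transition structure. The same two bonds carry C7-N2 with a bond order of 0.86 and O8-H8 with a bond order of 0.30. The new bond at the acyl carbon has O8-C7 with a bond order of 0.28 and O8-C7 measuring 2.05 Å in the transition state. The guess of 1.75 Å for O8-C7 was 0.30 Å too short. The product has O8-C7 at 1.36 Å at the path's end and H8-O4 measuring 0.97 Å at the path's product end. On the side of the carboxylate oxygen, the saddle point has H8-O4 with a bond order of 0.52 at the transition state and H8-O4 measuring 1.14 Å at the saddle. The guess of 1.15 Å for H8-O4 lay 0.01 Å too long. Zero-point energy is missing from the electronic energies, and a hydrogen moves in this step. At the end of this path the pyridine has left the carbon; a shallow tetrahedral adduct on the way is not ruled out at the reference level.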